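`CC[C@@H]1[C@@H]([N+](=O)[O-])[C@@H:6]2[N:7]=[N:4][C@@:5]1(C)[N:2]=[N:8]2`

How does this bicyclic compound give off its nitrogen molecule, and what does the path look like on the way?

Let's begin with what the drawing tells us, before any numbers. The two bridgehead carbons are the reacting carbons. C5 carries a methyl group, and its neighbour in the carbon bridge carries an ethyl group. C6 carries a hydrogen, and its neighbour in the carbon bridge carries the nitro group. Three bridges run between C5 and C6: those two substituted carbons, the pair N4 and N7, and the pair N2 and N8. Each nitrogen pair is drawn with a double bond, and the two pairs have different fates, as the whole reaction makes plain: `CC[C@@H]1[C@@H]([N+](=O)[O-])[C@@H:6]2[N:7]=[N:4][C@@:5]1(C)[N:2]=[N:8]2>>CC[C@@H]1[C@@H]([N+](=O)[O-])[CH:6]=[N:7][N:4]=[C:5]1C.[N:8]#[N:2]`.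

Now read off the bonds. The pair N2 and N8 leaves, so C5-N2 and N8-C6 break. Those are the two bonds that break in this step, and no bond forms between atoms that were apart. N2-N8 ends as the triple bond of the nitrogen molecule. In the bridge that stays, C5-N4 rises to a double bond, C6-N7 rises to a double bond, and N7-N4 drops to a single bond. The atoms left behind make up a six-membered ring, `CC[C@H]1C(C)=NN=C[C@@H]1[N+](=O)[O-]`. The carbons bearing the ethyl and nitro groups keep all their bonds.

Look again at the two bonds that break. One ends on the carbon with the methyl group, the other on the carbon with the hydrogen. Two questions are open, then. Where on the path does the transition state lie? And do the two breaking bonds change together, or one after the other?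

Let's walk the path from the reactant end, with two conventions in hand. Throughout, energies are given in electronic energy at B3LYP-D3(BJ)/def2-SVP in the gas phase, unless something else is named, and a barrier is counted from the minimum at the reactant end of the path. For the bonds, the bond orders are of Wiberg's kind, in the IAO basis.

The atoms to watch are the two bridgehead carbons and their bonds to N2 and N8, at a point near the reactant end: 1% into the stretch of the path in which the bonds change, the electronic energy at B3LYP-D3(BJ)/def2-SVP in the gas phase stands at 1.5 kcal/mol above the minimum at the reactant end of the path; C5-N2 is 1.54 Å long (bond order 0.90), N8-C6 is 1.52 Å long (0.92).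

Next comes the top of the pass between the two ends. The climb comes out as an 8.6 kcal/mol barrier in electronic energy above the minimum at the reactant end of the path at B3LYP-D3(BJ)/def2-SVP in the gas phase. Right beside it stands an 11.5 kcal/mol barrier in electronic energy above the minimum at the reactant end of the path at ωB97M-V/def2-TZVP//B3LYP-D3(BJ)/def2-SVP in the gas phase.

Where on the path is that summit? In the calculation, the transition state lies at 28% of the stretch of the path in which the bonds change. Measured another way, judged by how far the bond changes have come, the transition state is central.

How do the two breaking bonds stand against each other at that summit? Here, at the transition state, C5-N2 and N8-C6 are about equally far along. Now take each bond on its own over the stretch: C5-N2 reaches half of its change at 34% of the stretch of the path in which the bonds change, and N8-C6 reaches half of its change at 35% of that stretch. Over the whole path, along the path C5-N2 and N8-C6 change together.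

The last place to look is close to the product end, at the same two bonds: 97% into the stretch of the path in which the bonds change, the electronic energy at B3LYP-D3(BJ)/def2-SVP in the gas phase stands at 20.6 kcal/mol below the minimum at the reactant end of the path; C5-N2 is 2.43 Å long (bond order 0.05), N8-C6 is 2.49 Å long (0.05).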